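The question is which bonds change in the step `c1cc2c(n1CC[N:2]1C[C@H](C)NCC1)cc(Br)cc2.CNC(=O)[CH2:5][Cl:9]>>CNC(=O)[CH2:5][N@+:2]1(CCn2ccc3ccc(Br)cc32)CCN[C@@H](C)C1.[Cl-:9]`, what the transition state looks like and how high the barrier is.

Two bonds change: N2-C5 forms and C5-Cl9 breaks. The change drawn is a displacement of halide from an alkyl halide by a tertiary amine.

The substrate holds a six-membered ring with two nitrogen atoms and a methyl group on one ring carbon. N2 is the ring nitrogen that carries three carbon substituents: two ring carbons and a two-carbon chain, which ends on the nitrogen of a bromoindole. The second ring nitrogen keeps its hydrogen on both sides of the equation. C5 is the methylene carbon of the chloroacetamide, bonded to Cl9 and to the carbonyl carbon of the amide group. In the products N2 bears four carbons and a formal positive charge, and Cl9 stands alone as chloride.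

How long are the two changing bonds at the transition state? The transition state has lengths of 2.07 Å for N2-C5 and 2.32 Å for C5-Cl9 at the saddle. The optimised structures on the two sides have C5-Cl9 at 1.79 Å in the path's first minimum and N2-C5 at 1.51 Å in the path's last minimum.

GFN2-xTB yielded charges and Wiberg bond orders. How far has each bond changed at the transition state? The computed structure has N2-C5 with a bond order of 0.34 in the transition structure and C5-Cl9 with a bond order of 0.52.

Which of the two partners gives electrons to the other? The substrate has given up charge at the transition state, and the chloroacetamide has taken up charge at the transition state.

How high is the barrier of this step? The scale is gas-phase electronic energy, from the complex of both partners, unless said otherwise. The energies and structures come from OrbMol v2, which is a neural network potential. For this step the computation shows a barrier of 32.2 kcal/mol. The barrier comes from a single starting conformer. The potential was fitted to ωB97M-V in def2-TZVPD.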